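The ketene `C[CH:4]=[C:9]=O` carries a methyl group and a hydrogen on its terminal carbon C4, and its central carbon C9 bears the ketene oxygen. The aldehyde `N#Cc1cccc([CH:1]=[O:2])c1` has one hydrogen on its carbonyl carbon C1 and an aryl ring beside it, with a cyano group at the meta position of that ring. O2 is the carbonyl oxygen and carries no substituent. Across the step two bonds form, C4-C1 and C9-O2. C4-C9 drops to a single bond, and C1-O2 drops to a single bond. The product `C[C@@H:4]1[C:9](=O)[O:2][C@H:1]1c1cccc(C#N)c1` is a four-membered lactone ring. In that ring the methyl group stays on C4, next to the carbonyl carbon C9, and the aryl ring stays on C1, next to the ring oxygen O2.

From these structures the forecaster reasoned that C9 would be strongly electrophilic and C4 would be the nucleophilic end of the ketene. It reasoned that O2 would be the nucleophilic site of the aldehyde and C1 its electrophilic one. Such polarities should pair O2 with C9 and C4 with C1, head to tail. The forecaster expected O2 to lean onto C9 first. That contact should turn the ketene part into an enolate and C1 into an oxocarbenium-like centre. C4 should swing in onto C1 only subsequently. The forecaster pictured a single saddle with the two bond formations separated in time, so the path should read as two stages. In overall progress the transition state should lie roughly midway between reactants and product. The forecaster argued that the cyano group would make O2 a weaker nucleophile and raise the barrier somewhat.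

Following the path calls for two conventions. Bond orders are Wiberg bond orders in the IAO basis. Unless something else is named, an energy here is an electronic energy at B3LYP-D3(BJ)/def2-SVP in the gas phase, and a barrier is counted from the complex of the two partners. The two contacts to look at on the path are C4-C1 and C9-O2. At 25% of the stretch of the path in which the bonds change the electronic energy at B3LYP-D3(BJ)/def2-SVP in the gas phase is 21.2 kcal/mol above the complex of the two partners, with C4-C1 at 2.61 Å (bond order 0.16), C9-O2 at 1.78 Å (0.40).

Where does the transition state lie? The transition state comes at 33% of the stretch of the path in which the bonds change. The blind forecast that the transition state would be central holds: judged by how far the bond changes have come, the transition state is central. The calculation finds at this saddle point a barrier in electronic energy above the complex of the two partners at B3LYP-D3(BJ)/def2-SVP in the gas phase that comes to 22.1 kcal/mol. Beside it stands a barrier in electronic energy above the complex of the two partners at ωB97M-V/def2-TZVP//B3LYP-D3(BJ)/def2-SVP in the gas phase that comes to 27.0 kcal/mol. For the height of the saddle point, the blind forecast of 30.0 kcal/mol for the barrier in electronic energy above the complex of the two partners at B3LYP-D3(BJ)/def2-SVP in the gas phase came out 7.9 kcal/mol too high.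

How do the two new bonds compare at the saddle point? At the transition state, C4-C1 is less advanced than C9-O2. Regarding the sequence of the bond changes, the blind forecast that C9-O2 would change before C4-C1 along the path holds: along the path C9-O2 changes before C4-C1.

The product end of the path is the next place to look, at the same two contacts. At 98% of the stretch of the path in which the bonds change the electronic energy at B3LYP-D3(BJ)/def2-SVP in the gas phase is 4.7 kcal/mol below the complex of the two partners, with C4-C1 at 1.69 Å (bond order 0.90), C9-O2 at 1.38 Å (0.99). The blind forecast that the path would run in two stages does not hold: along the path the bonds change in one stage.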